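`Br[C:1]#[N+:6][O-:5].CC(=O)/[CH:2]=[CH:4]/Cl`

Notes to self, cycloaddition of the bromonitrile oxide. The ring in which everything happens has five atoms at the saddle point: C1, N6 and O5 from `Br[C:1]#[N+:6][O-:5]`, plus C2 and C4 from `CC(=O)/[CH:2]=[CH:4]/Cl`. At this saddle point the acetyl carbonyl group is s-cis to the reacting C2-C4 double bond.

Reading the drawn structures. C1 carries the bromine and is triply bonded to N6, which holds the formal plus; O5 holds the formal minus. In the enone, C2 carries the acetyl group and C4 carries the chlorine. Two bonds form: C1-C2 forms, and O5-C4 forms. Inside the dipole, C1-N6 drops to a double bond. In the alkene, C2-C4 drops to a single bond. The product is `CC(=O)[C@H:2]1[C:1](Br)=[N:6][O:5][C@@H:4]1Cl`, with bromine still on C1, acetyl on C2 and chlorine on C4, next to the ring oxygen.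

The saddle point and the minima on both sides were optimised at B3LYP-D3(BJ)/def2-SVP in the gas phase. The two other levels are single points on those same structures, nothing reoptimised.

Questions I want answered here. How high is the barrier at the geometry's own level? What number does each of the other two levels put on it? How many kilocalories separate each of them from the geometry's own level? And what does the reaction energy come to at each level?

Convention before any number: what follows is electronic energy at B3LYP-D3(BJ)/def2-SVP in the gas phase wherever nothing else is named, with each barrier counted from the separated molecules.

Barriers, geometry's own level to start with. For bringing the two molecules up to the saddle point the calculation finds a 5.6 kcal/mol barrier in electronic energy above the separated molecules at B3LYP-D3(BJ)/def2-SVP in the gas phase. The single point with the next level has a 10.5 kcal/mol barrier in electronic energy above the separated molecules at ωB97M-V/def2-TZVP//B3LYP-D3(BJ)/def2-SVP in the gas phase. The remaining level comes out with a 13.1 kcal/mol barrier in electronic energy above the separated molecules at ωB97X-D/def2-TZVP//B3LYP-D3(BJ)/def2-SVP in the gas phase.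

Reaction energies, same order of levels. Closing the ring is computed as a -48.1 kcal/mol reaction energy in electronic energy between the separate, relaxed molecules of the two sides at B3LYP-D3(BJ)/def2-SVP in the gas phase. Next comes a -55.6 kcal/mol reaction energy in electronic energy between the separate, relaxed molecules of the two sides at ωB97M-V/def2-TZVP//B3LYP-D3(BJ)/def2-SVP in the gas phase. The remaining entry is a -49.8 kcal/mol reaction energy in electronic energy between the separate, relaxed molecules of the two sides at ωB97X-D/def2-TZVP//B3LYP-D3(BJ)/def2-SVP in the gas phase.

Now the shifts against the geometry's own level, for the barrier only, same order again. Going from B3LYP-D3(BJ)/def2-SVP to ωB97M-V/def2-TZVP//B3LYP-D3(BJ)/def2-SVP, in electronic energy in the gas phase, raises the barrier, counted from the separated molecules, by 4.9 kcal/mol. Going from B3LYP-D3(BJ)/def2-SVP to ωB97X-D/def2-TZVP//B3LYP-D3(BJ)/def2-SVP, in electronic energy in the gas phase, raises the barrier, counted from the separated molecules, by 7.4 kcal/mol.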